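`c1csc([C:5]#[N+:7][O-:6])c1.C/[CH:3]=[CH:9]\CC#N`

The ring to watch has five atoms: C5, N7 and O6 on one partner, C3 and C9 on the other, in `c1csc([C:5]#[N+:7][O-:6])c1.C/[CH:3]=[CH:9]\CC#N>>C[C@@H:3]1[C:5](c2cccs2)=[N:7][O:6][C@@H:9]1CC#N`. As drawn, from left to right, this step is a 1,3-dipolar cycloaddition of a nitrile oxide to an alkene. Reading the drawing, I see two bonds form, C5-C3 and O6-C9, and these close the ring. C3-C9, drawn double in the alkene, drops to a single bond. C5-N7 is drawn triple on the left and double on the right. The thiophene ring stays on C5, the methyl group on C3 and the cyanomethyl arm on C9.

A synthetic chemist wants one figure for the cost of all this, and that raises some plain questions. How high is the saddle point? Where does the count start? Does the figure stay put when the method changes?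

Energies are given in electronic energy at ωB97M-V/def2-TZVP//B3LYP-D3(BJ)/def2-SVP in the gas phase and a barrier is counted from the separated molecules, unless something else is named. For this pair the calculation finds a 12.1 kcal/mol barrier at ωB97M-V/def2-TZVP//B3LYP-D3(BJ)/def2-SVP in the gas phase, in electronic energy, above the separated molecules.

The two molecules can also start from a position in contact, and that minimum at the reactant end of the path is a starting point of its own. From there the same saddle point stands at a 17.6 kcal/mol barrier at ωB97M-V/def2-TZVP//B3LYP-D3(BJ)/def2-SVP in the gas phase, in electronic energy, above the complex of the two partners. How far apart do the two zeros lie at the level used for the geometries? Counted from the complex of the two partners the barrier in electronic energy at B3LYP-D3(BJ)/def2-SVP in the gas phase is 7.3 kcal/mol higher than counted from the separated molecules. The depth of the complex is no sharp number here: in a double-zeta basis close partners borrow each other's basis functions, and that lowers both the complex and the transition state by a few kcal/mol against the separated molecules.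

Now keep the structures and change the method. One set of structures, the saddle point and the minima on both sides as optimised at B3LYP-D3(BJ)/def2-SVP, gives a barrier in electronic energy above the separated molecules in the gas phase of 8.1 kcal/mol at B3LYP-D3(BJ)/def2-SVP, 10.7 kcal/mol at B3LYP-D3(BJ)/def2-TZVP, 12.5 kcal/mol at M06-2X/6-311+G(d,p), 12.4 kcal/mol at ωB97X-D/6-311+G(d,p) and 12.1 kcal/mol at ωB97M-V/def2-TZVP. Each of these can be set against the level that made the geometries. From B3LYP-D3(BJ)/def2-SVP to B3LYP-D3(BJ)/def2-TZVP//B3LYP-D3(BJ)/def2-SVP the barrier, counted from the separated molecules, rises by 2.6 kcal/mol; both barriers are in electronic energy in the gas phase. Next in line, from B3LYP-D3(BJ)/def2-SVP to M06-2X/6-311+G(d,p)//B3LYP-D3(BJ)/def2-SVP the barrier, counted from the separated molecules, rises by 4.4 kcal/mol; both barriers are in electronic energy in the gas phase. For the remaining comparison, from B3LYP-D3(BJ)/def2-SVP to ωB97X-D/6-311+G(d,p)//B3LYP-D3(BJ)/def2-SVP the barrier, counted from the separated molecules, rises by 4.3 kcal/mol; both barriers are in electronic energy in the gas phase.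

The surroundings come last, with two continuum models for each of two solvents. Going from the gas phase to a conductor-like polarizable continuum model of acetonitrile at B3LYP-D3(BJ)/def2-SVP, in electronic energy, raises the barrier, counted from the separated molecules, by 1.7 kcal/mol. Alongside that, going from the gas phase to the SMD (solvation model based on density) continuum model of acetonitrile at B3LYP-D3(BJ)/def2-SVP, in electronic energy, raises the barrier, counted from the separated molecules, by 2.0 kcal/mol. For the other solvent, going from the gas phase to a conductor-like polarizable continuum model of toluene at B3LYP-D3(BJ)/def2-SVP, in electronic energy, moves the barrier, counted from the separated molecules, by 0.9 kcal/mol: the two values count as about the same. With the second model of that solvent, going from the gas phase to the SMD (solvation model based on density) continuum model of toluene at B3LYP-D3(BJ)/def2-SVP, in electronic energy, raises the barrier, counted from the separated molecules, by 2.1 kcal/mol.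

Where does the step lead? The step has a -47.3 kcal/mol reaction energy at ωB97M-V/def2-TZVP//B3LYP-D3(BJ)/def2-SVP in the gas phase, in electronic energy, between the minima at the two ends of the path. The calculation also holds a -37.6 kcal/mol reaction energy at B3LYP-D3(BJ)/def2-SVP in the gas phase, in electronic energy, between the minima at the two ends of the path.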